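I begin with what the forecaster had in front of it. It had the two structures, the bonds that change, the level and the medium. It had no number of the calculation. So I read the structures first, as it had to. Partner A is `N[NH:1]O`, which bears N1 and H1, and partner B is `[H]/N=[CH:6]\[C:2](=C)C`, which bears C2 and C6. N1-H1 breaks and C2-H1 forms. C2-C6 breaks and C6-N1 forms. The reacting atoms N1, H1, C2 and C6 make a ring of four atoms at the transition state.

Now I follow the forecaster's reasoning. The forecaster reasoned that this would be a four-centre exchange. The forecaster judged that a hydrogen at one corner of such a ring would make the exchange electronically unfavourable. It reasoned that the in-plane orbitals could not align well. It thought that cutting C2-C6 would cost extra, since the conjugation of partner B would be lost. The forecaster argued that N1 with its hydroxyl and amino groups would be a modest nucleophile. It reasoned that a hydrogen going to carbon would keep the barrier from being any lower. The forecaster concluded that the barrier would lie in the range of forbidden-type four-centre processes.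

The forecaster pictured H1 close to midway between N1 and C2. The forecaster inferred the C2-H1 distance from that picture. It reasoned that C6-N1 would lag, since the approach of N1 would be the more demanding motion. The forecaster concluded that a hydrogen in mid-transfer and a stretched C2-C6 would make the transition state central.

Now I turn to the calculation, height first. The level is ωB97M-V/def2-TZVP//B3LYP-D3(BJ)/def2-SVP in the gas phase and the energies are given in electronic energy, unless something else is named; a barrier is counted from the separated molecules. On the geometries optimised at B3LYP-D3(BJ)/def2-SVP, the saddle point's and those of the minima on both sides, the barrier in electronic energy above the separated molecules in the gas phase comes to 74.1 kcal/mol at B3LYP-D3(BJ)/def2-SVP, 81.3 kcal/mol at M06-2X/def2-TZVP and 82.4 kcal/mol at ωB97M-V/def2-TZVP. The blind forecast of 60.0 kcal/mol for the barrier in electronic energy above the separated molecules at ωB97M-V/def2-TZVP//B3LYP-D3(BJ)/def2-SVP in the gas phase was 22.4 kcal/mol too low.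

I commit to that height and look at the step itself. It carries a reaction energy of 0.3 kcal/mol in electronic energy between the separate, relaxed molecules of the two sides at ωB97M-V/def2-TZVP//B3LYP-D3(BJ)/def2-SVP in the gas phase.

Next I ask what each partner pays at the top. The electronic distortion energy of partner A at B3LYP-D3(BJ)/def2-SVP in the gas phase, 28.0 kcal/mol, is smaller than that of partner B, 64.7 kcal/mol. Set against those I have an electronic interaction energy of -18.5 kcal/mol between the two distorted partners at the transition state at B3LYP-D3(BJ)/def2-SVP in the gas phase.

Now the motion across the top. The saddle point carries a single imaginary frequency of 1665i cm-1. Of the stretching of the four forming and breaking bonds in the imaginary mode, C2-H1 makes up 61%. Of the stretching of the four forming and breaking bonds in the imaginary mode, N1-H1 makes up 38%. Along the path the bonds change in one stage.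

Now the forming bonds, one at a time. I take C2-H1. The optimised structure has a C2-H1 distance of 1.46 Å at the transition state. The forecast of 1.45 Å for C2-H1 was 0.01 Å too short, which counts as a hit.

I take C6-N1 next. The same structure has a C6-N1 distance of 1.62 Å. The forecast of 1.92 Å for C6-N1 was 0.30 Å too long.

Then the breaking bonds. They start from an N1-H1 distance of 1.02 Å at the reactant end of the path and a C2-C6 distance of 1.49 Å. They then stand at an N1-H1 distance of 1.24 Å at the transition state and a C2-C6 distance of 2.03 Å.

One question remains: how far has each bond come? The charges are IAO charges and the bond orders are of Wiberg's kind, in the IAO basis, at B3LYP-D3(BJ)/def2-SVP. The bond order of C6-N1 at the transition state, 0.72, is larger than that of C2-H1, 0.31. The bond order of N1-H1 at the transition state, 0.48, and that of C2-C6, 0.43, are about the same. For the forming pair, C2-H1 has covered 34% of the way to its product bond order at the transition state, and C6-N1 has covered 66% of the way to its product bond order. The forecaster's guess that C6-N1 would lag does not hold: it is ahead of C2-H1. For the breaking pair, N1-H1 has covered 47% of the way to its product bond order, and C2-C6 has covered 59% of the way to its product bond order. The four forming and breaking bonds have made 51% of their change in bond order on average. The blind forecast that the transition state would be central holds: this is a central transition state.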